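Start with what is drawn. The reactant `C[CH2:8]/[C:1](C)=C\[N:3]=[O:2]` is a nitroso alkene. C1 is an alkene carbon that carries a methyl group and an ethyl group, and C8 is the methylene carbon of that ethyl group. The other alkene carbon bears one hydrogen and the nitroso nitrogen N3, which is double bonded to O2. In the product `C/[C-:1]=C\[N+:3](=[O:2])[CH2:8]C` the ethyl group sits on N3, which now has a formal positive charge and is still drawn with its double bond to O2. C1 keeps only its methyl group and the alkene bond, and it is drawn with a formal negative charge. Two bonds do the work here: C8-C1 breaks and C8-N3 forms. The ethyl group travels from one end of a three-atom chain to the other, with no second molecule to help.

What would one make of this from the drawings alone? The forecaster reasoned that a plain alkyl carbon has only its sigma bond to offer and could bridge the two ends poorly. It reasoned that the charge-separated product would lie high above the neutral reactant, so the transition state should look like the product and come late. The forecaster argued that the bond to C1 is strong and would have to be largely cut before C8 could reach the lone pair on nitrogen, so that the loss of C8-C1 was expected to run ahead of the gain of C8-N3. The whole motion was expected to go in a single continuous stage through one transition state. From the unfavourable character of such an alkyl shift and the costly product, the forecaster guessed a barrier that would be high for a thermal reaction.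

Now to the path itself, walking from the reactant end. Two conventions come up front: energies are given in electronic energy at B3LYP-D3(BJ)/def2-SVP in the gas phase, unless something else is named, and a barrier is counted from the minimum at the reactant end of the path, and bond orders are Wiberg bond orders in the IAO basis and charges are IAO charges.

The place to look at the start is the ethyl carbon and its two partners, C1 and N3. 3% into the stretch of the path in which the bonds change, the electronic energy at B3LYP-D3(BJ)/def2-SVP in the gas phase stands at 38.4 kcal/mol above the minimum at the reactant end of the path; C8-N3 is 2.31 Å long (bond order 0.04), C8-C1 is 1.69 Å long (0.94).

Next comes the top of the climb. The calculation finds a barrier of 86.6 kcal/mol in electronic energy above the minimum at the reactant end of the path at B3LYP-D3(BJ)/def2-SVP in the gas phase, and a single-point check on the same geometry gives a barrier of 91.8 kcal/mol in electronic energy above the minimum at the reactant end of the path at ωB97M-V/def2-TZVP//B3LYP-D3(BJ)/def2-SVP in the gas phase. On the size of that number, the blind forecast of 55.0 kcal/mol for the barrier in electronic energy above the minimum at the reactant end of the path at B3LYP-D3(BJ)/def2-SVP in the gas phase was 31.6 kcal/mol too low.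

Where along the bond changes does this summit stand? The blind forecast that the transition state would be late holds: judged by how far the bond changes have come, the transition state is late.

Beyond the summit, the thing to watch is again C8 between its old and its new partner. 74% into the stretch of the path in which the bonds change, the electronic energy at B3LYP-D3(BJ)/def2-SVP in the gas phase stands at 83.3 kcal/mol above the minimum at the reactant end of the path; C8-N3 is 1.81 Å long (bond order 0.68), C8-C1 is 2.40 Å long (0.14).

As for the profile as a whole, the blind forecast that the path would run in one stage holds: the path runs in one stage.

That leaves the sequence of the two bonds. The forecast that C8-C1 would change before C8-N3 along the path has the numbers leaning in its favour: the bond orders put C8-C1 ahead, though the lead is not wide enough on every measure for a firm call.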